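`C[Si](C)(C)O[C@H:6](C)[C:7](=O)[N:4]=[N+:2]=[N-:5]`

Which bonds are made and lost in this step, and where does the step stand in its class? C6 carries a methyl group, a hydrogen and a trimethylsilyloxy group, and its fourth partner is the carbonyl carbon C7, which also bears the azide chain N4, N2, N5, as drawn in `C[Si](C)(C)O[C@H:6](C)[C:7](=O)[N:4]=[N+:2]=[N-:5]>>C[Si](C)(C)O[C@H:6](C)[N:4]=[C:7]=O.[N:2]#[N:5]`. The step drawn here, read from left to right, is a Curtius rearrangement. The left side is one molecule, the acyl azide `C[C@@H:6](O[Si](C)(C)C)[C:7](=O)[N:4]=[N+:2]=[N-:5]`, in which N4 is singly bonded to C7 and doubly bonded to N2, with the positive formal charge on N2 and the negative one on N5. The right side holds two molecules: the isocyanate `C[C@H:6]([N:4]=[C:7]=O)O[Si](C)(C)C` and dinitrogen `[N:2]#[N:5]`, which is made up of N2 and N5. C6-N4 is the new bond, and it joins the carbon bearing the trimethylsilyloxy group directly to nitrogen. C6-C7 is lost, and N4-N2 breaks. C7-N4 rises to a double bond, and C7 now has two double bonds, one to N4 and one to its oxygen. N2-N5, drawn double on the left, is drawn triple on the right, and neither atom carries a formal charge there. The energies are electronic, in the gas phase; each reaction energy is taken between the separate, relaxed molecules of the two sides; one set of geometries, optimised at B3LYP-D3(BJ)/def2-SVP, serves both levels. The reaction energy of this step is -48.5 kcal/mol at B3LYP-D3(BJ)/def2-SVP, -54.4 kcal/mol at B3LYP-D3(BJ)/def2-TZVP: a shift of -5.9 kcal/mol. Among the 224 steps counted for this class, the shift has a median of -4.8 kcal/mol, eight of ten from -5.4 kcal/mol to -4.5 kcal/mol; this step is among those counted and lies under that span. For a further step of this class, the reaction energy at B3LYP-D3(BJ)/def2-TZVP is estimated as the one at B3LYP-D3(BJ)/def2-SVP less 4.8 kcal/mol, usually to within 0.6 kcal/mol (how far that span reaches from its median); that margin is on the change of level alone. On this step: -48.5 kcal/mol less 4.8 kcal/mol gives -53.3 kcal/mol; the value computed at B3LYP-D3(BJ)/def2-TZVP is -54.4 kcal/mol; the two values lie 1.1 kcal/mol apart, outside the margin.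

How often such an estimate holds was counted on some computed cases of the class; for further cases it may hold less often.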